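Begin at the reactant end, where every bond still stands as drawn on the left: `CC(=O)[C:7]#[N+:3][O-:1].C[C:5](c1cccs1)=[O:8]>>CC(=O)[C:7]1=[N:3][O:1][C@@:5](C)(c2cccs2)[O:8]1`. One molecule, `CC(=O)[C:7]#[N+:3][O-:1]`, is a short chain. An acetyl group sits on C7, C7 is triple-bonded to N3, and N3 is joined to O1. N3 carries a formal plus charge and O1 a formal minus charge. The other molecule, `C[C:5](=[O:8])c1cccs1`, has C5 double-bonded to O8, and C5 also carries a methyl group and a thiophene ring.

Now read the right-hand side, `CC(=O)[C:7]1=[N:3][O:1][C@@:5](C)(c2cccs2)[O:8]1`. The formal charges are gone, and there is one new ring of five atoms. Walk around it from C7: N3, then O1, then C5, then O8, and back to C7. N3 has a double bond to C7 and a single bond to O1. O1 is bonded to both N3 and C5, and O8 to both C5 and C7. The acetyl group stays on C7, with its own carbonyl group as drawn on the left, and C5 keeps its methyl group and its thiophene ring. Comparing the two sides, two bonds form: C7-O8 and O1-C5. O8-C5 drops to a single bond. C7-N3 drops to a double bond.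

The step drawn here, read from left to right, is a 1,3-dipolar cycloaddition of a nitrile oxide to a carbonyl group. The path has a single stage.

Three things are open for anyone planning this step: the place of the transition state, the height of the barrier and the energy of the step overall. Some ground rules for the numbers: energies are given in electronic energy at B3LYP-D3(BJ)/def2-SVP in the gas phase and a barrier is counted from the complex of the two partners, unless something else is named. Likewise, the bond orders are of Wiberg's kind, in the IAO basis and the charges are IAO charges.

The atoms to watch are C7 and O8 on one side and O1 and C5 on the other. 3% into the stretch of the path in which the bonds change, the electronic energy at B3LYP-D3(BJ)/def2-SVP in the gas phase stands at 9.7 kcal/mol above the complex of the two partners; C7-O8 is 2.29 Å long (bond order 0.06), O1-C5 is 2.58 Å long (0.05).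

Where does the transition state lie? The transition state is reached at 36% of the stretch of the path in which the bonds change.

How high is the barrier? The climb comes out as an 18.3 kcal/mol barrier at B3LYP-D3(BJ)/def2-SVP in the gas phase, in electronic energy, above the complex of the two partners. Beside it stands a 20.2 kcal/mol barrier at ωB97M-V/def2-TZVP//B3LYP-D3(BJ)/def2-SVP in the gas phase, in electronic energy, above the complex of the two partners.

How far have the two forming bonds come at the transition state? The two forming bonds have made 29% of their change in bond order at the transition state, on average: by that measure (under 40% early, over 60% late) it is early; where it lies on the way, in per cent of the stretch, is another measure.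

C7-O8 and O1-C5 are again the bonds to read. 36% into the stretch of the path in which the bonds change, the electronic energy at B3LYP-D3(BJ)/def2-SVP in the gas phase stands at 18.3 kcal/mol above the complex of the two partners; C7-O8 is 1.88 Å long (bond order 0.37), O1-C5 is 2.29 Å long (0.21). The path goes on beyond the point at 36% of that stretch: the energy there is still 33.7 kcal/mol above the minimum at the product end of the path. The step comes out with a -15.4 kcal/mol reaction energy at B3LYP-D3(BJ)/def2-SVP in the gas phase, in electronic energy, between the minima at the two ends of the path. B3LYP-D3(BJ)/def2-SVP puts this step's reaction energy too high: on the same geometries ωB97M-V/def2-TZVP gives -26.1 kcal/mol.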